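The question is how high the barrier of this step stands at each level of theory on the same geometries, and how far each figure lies from the one at the level that optimised those geometries.

Two ketenes meet here. In `ClC=[C:6]=[O:5]` the chlorine stands on the carbon next to C6, and C6 carries a double bond to O5. In `C[C:2](F)=[C:8]=O` C2 bears a methyl group and the fluorine and is double-bonded to C8, the ketene carbon that carries the second oxygen. The new bond C2-C6 forms, the new bond C8-O5 forms, and a four-membered ring of C2, C6, O5 and C8 closes. C2-C8 drops to a single bond, and so does C6-O5. In the product C2 still bears the methyl group and the fluorine, C8 has its carbonyl oxygen, and the carbon with the chlorine remains double-bonded to C6, outside the ring.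

The step drawn here, read from left to right, is a [2+2] cycloaddition of two ketenes to a 4-alkylidene beta-lactone (the diketene type).

The saddle point and the minima on both sides were optimised at B3LYP-D3(BJ)/def2-SVP, and every other level is a single point on those geometries. How high is the barrier at that level? What do the other levels give on those geometries, and how far apart do the figures lie?

What follows is electronic energy at B3LYP-D3(BJ)/def2-SVP in the gas phase wherever nothing else is named, with each barrier counted from the separated molecules. The starting figure is a 10.0 kcal/mol barrier in electronic energy above the separated molecules at B3LYP-D3(BJ)/def2-SVP in the gas phase. The first single point comes to a 12.8 kcal/mol barrier in electronic energy above the separated molecules at B3LYP-D3(BJ)/def2-TZVP//B3LYP-D3(BJ)/def2-SVP in the gas phase. The second brings a 13.3 kcal/mol barrier in electronic energy above the separated molecules at M06-2X/def2-TZVP//B3LYP-D3(BJ)/def2-SVP in the gas phase. The third brings a 10.1 kcal/mol barrier in electronic energy above the separated molecules at PBE0-D3(BJ)/def2-TZVP//B3LYP-D3(BJ)/def2-SVP in the gas phase.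

Now the other end of the step. For the ring product `C[C@]1(F)C(=O)O/C1=C/Cl`, the level that optimised those geometries gives a reaction energy of -45.3 kcal/mol in electronic energy between the separate, relaxed molecules of the two sides at B3LYP-D3(BJ)/def2-SVP in the gas phase. The first single point comes to a reaction energy of -39.1 kcal/mol in electronic energy between the separate, relaxed molecules of the two sides at B3LYP-D3(BJ)/def2-TZVP//B3LYP-D3(BJ)/def2-SVP in the gas phase. The second brings a reaction energy of -44.5 kcal/mol in electronic energy between the separate, relaxed molecules of the two sides at M06-2X/def2-TZVP//B3LYP-D3(BJ)/def2-SVP in the gas phase. The third brings a reaction energy of -48.3 kcal/mol in electronic energy between the separate, relaxed molecules of the two sides at PBE0-D3(BJ)/def2-TZVP//B3LYP-D3(BJ)/def2-SVP in the gas phase.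

How far does each barrier lie from the figure at the level that optimised those geometries? Take the levels in the same order. In electronic energy in the gas phase, the change from B3LYP-D3(BJ)/def2-SVP to B3LYP-D3(BJ)/def2-TZVP//B3LYP-D3(BJ)/def2-SVP raises the barrier, counted from the separated molecules, by 2.7 kcal/mol. Next, in electronic energy in the gas phase, the change from B3LYP-D3(BJ)/def2-SVP to M06-2X/def2-TZVP//B3LYP-D3(BJ)/def2-SVP raises the barrier, counted from the separated molecules, by 3.3 kcal/mol. And for the remaining level, in electronic energy in the gas phase, the change from B3LYP-D3(BJ)/def2-SVP to PBE0-D3(BJ)/def2-TZVP//B3LYP-D3(BJ)/def2-SVP moves the barrier, counted from the separated molecules, by 0.1 kcal/mol, which counts as about the same.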